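What is the barrier of this step at each of two levels of theory, and what should I allow for on a next step of its kind?

Start with the groups at the reacting atoms in `COC(=O)[c:7]1c(=O)o[cH:9][cH:6][cH:3]1.C[C:1](C)=[CH2:2]>>COC(=O)[C@@:7]12C(=O)O[C@@H:9]([CH:6]=[CH:3]1)[CH2:2][C:1]2(C)C`. As drawn, from left to right, this step is a Diels-Alder reaction of a 2-pyrone with an alkene. On the pyrone, C7 carries the methyl ester group and is bonded to the ring carbonyl carbon and to C3. C9 carries one hydrogen and is bonded to the ring oxygen. Between them, C3 and C6 each carry one hydrogen. The pyrone ring has six atoms: C7, C3, C6, C9, the ring oxygen and the carbonyl carbon. On the alkene, C1 carries two methyl groups, and C2 is a methylene end.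

Two bonds form: C7-C1 and C9-C2. The carbon with the two methyl groups joins the carbon with the ester group, and the methylene end joins the carbon on the ring oxygen. As drawn, C7-C3 and C6-C9 are the double bonds of the pyrone; each drops to a single bond, and C3-C6 rises to a double bond. C1-C2 drops to a single bond. What is new in the product is a bridged skeleton with C7 and C9 as its bridgeheads. A new six-membered carbon ring runs through C7, C3, C6, C9, C2 and C1. C7 now bears four carbon neighbours, and C9 bears C2 in addition to its hydrogen, the ring oxygen and C6.

Electronic energies in the gas phase, barriers from the separated molecules; both levels on geometries from B3LYP-D3(BJ)/def2-SVP. This step's barrier is 12.8 kcal/mol at B3LYP-D3(BJ)/def2-SVP and 17.5 kcal/mol at B3LYP-D3(BJ)/def2-TZVP: it moves by +4.7 kcal/mol. Of its class 180 steps are computed alike: for them that move has a median of +4.8 kcal/mol, and eight of ten lie between +4.0 kcal/mol and +6.1 kcal/mol: this step lies inside that span. For a next step computed alike expect the barrier at B3LYP-D3(BJ)/def2-TZVP within 1.3 kcal/mol of its barrier at B3LYP-D3(BJ)/def2-SVP plus the class's median: the sum lay that near in eight of ten or more of the steps counted. With nothing added this step's barriers at B3LYP-D3(BJ)/def2-SVP and at B3LYP-D3(BJ)/def2-TZVP lie 4.7 kcal/mol apart; the class's median added gives a sum of 17.6 kcal/mol, 0.1 kcal/mol away: within the allowance. The 180 steps counted include this step.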